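`Cl[C:7]([CH:6]=[CH2:1])=[CH2:2].CC/[CH:5]=[CH:4]/C=O`

I start with the ring. Six atoms carry every change: C1, C6, C7, C2, C4, C5. At the saddle point these reacting atoms form a ring of six.

Now the two molecules. One is `Cl[C:7]([CH:6]=[CH2:1])=[CH2:2]`. It has four carbons in a row, C1, C6, C7, C2, and the chlorine stands on C7. The other is `CC/[CH:5]=[CH:4]/C=O`. Its double bond is C5-C4. C5 bears the ethyl group. C4 bears the aldehyde group.

Which bonds have to be made? I read them off the product, `CC[C@H:5]1[CH2:1][CH:6]=[C:7](Cl)[CH2:2][C@@H:4]1C=O`. C1-C5 forms. C2-C4 forms. That is two new bonds. Then the old double bonds. C1-C6 drops to a single bond. C7-C2 drops to a single bond. C5-C4 drops to a single bond. C6-C7 rises to a double bond. The chlorine still stands on C7, now on the double bond of a cyclohexene. The ethyl group and the aldehyde group stand on neighbouring ring carbons.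

The shape is settled too. The chlorinated partner is s-cis at the saddle point, and the approach is endo.

Now I need an energy, and I fix the convention once: energies are given in electronic energy at B3LYP-D3(BJ)/def2-SVP in the gas phase, unless something else is named, and a barrier is counted from the separated molecules. The saddle point and the minima on both sides were optimised there. Every other level is a single point on those structures.

How high is the climb at the geometry's own level? The calculation finds a 13.0 kcal/mol barrier in electronic energy above the separated molecules at B3LYP-D3(BJ)/def2-SVP in the gas phase. What comes back once both bonds are made? The answer is a reaction energy of -42.2 kcal/mol in electronic energy between the separate, relaxed molecules of the two sides at B3LYP-D3(BJ)/def2-SVP in the gas phase.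

What does another basis set under the same functional name give? I get a 12.3 kcal/mol barrier in electronic energy above the separated molecules at B3LYP-D3(BJ)/6-31G(d)//B3LYP-D3(BJ)/def2-SVP in the gas phase. As for the shift, in electronic energy in the gas phase, the change from B3LYP-D3(BJ)/def2-SVP to B3LYP-D3(BJ)/6-31G(d)//B3LYP-D3(BJ)/def2-SVP moves the barrier, counted from the separated molecules, by 0.7 kcal/mol, which counts as about the same. The overall balance here is a reaction energy of -42.4 kcal/mol in electronic energy between the separate, relaxed molecules of the two sides at B3LYP-D3(BJ)/6-31G(d)//B3LYP-D3(BJ)/def2-SVP in the gas phase.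

Next I keep the basis set of the geometry and take the other functional name. How high now? The single points yield an 11.4 kcal/mol barrier in electronic energy above the separated molecules at PBE0-D3(BJ)/def2-SVP//B3LYP-D3(BJ)/def2-SVP in the gas phase. Against the geometry's own level, in electronic energy in the gas phase, the change from B3LYP-D3(BJ)/def2-SVP to PBE0-D3(BJ)/def2-SVP//B3LYP-D3(BJ)/def2-SVP lowers the barrier, counted from the separated molecules, by 1.6 kcal/mol. Beside it stands a reaction energy of -52.5 kcal/mol in electronic energy between the separate, relaxed molecules of the two sides at PBE0-D3(BJ)/def2-SVP//B3LYP-D3(BJ)/def2-SVP in the gas phase.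

One level remains, with both names changed. What barrier does it give? It comes out as a 19.6 kcal/mol barrier in electronic energy above the separated molecules at ωB97M-V/def2-TZVP//B3LYP-D3(BJ)/def2-SVP in the gas phase. With it comes a reaction energy of -43.6 kcal/mol in electronic energy between the separate, relaxed molecules of the two sides at ωB97M-V/def2-TZVP//B3LYP-D3(BJ)/def2-SVP in the gas phase. And the shift: in electronic energy in the gas phase, the change from B3LYP-D3(BJ)/def2-SVP to ωB97M-V/def2-TZVP//B3LYP-D3(BJ)/def2-SVP raises the barrier, counted from the separated molecules, by 6.6 kcal/mol.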